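Start at the reactant end of the path, where no bond has begun to change. The step as drawn, with labels on the reacting atoms: `CC(=O)c1ccc(-c2cc[n:7][c:1]([N:6]=[N+:2]=[N-:8])c2)cc1>>CC(=O)c1ccc(-c2cc[n:7]3[c:1](c2)[n:6][n:2][n:8]3)cc1`. The step drawn here, read from left to right, is an azide-tetrazole ring closure.

On the left stands `CC(=O)c1ccc(-c2cc[n:7][c:1]([N:6]=[N+:2]=[N-:8])c2)cc1`, an azide group on a pyridine ring. The pyridine ring has six atoms, one of them nitrogen. That nitrogen is N7, and it carries no substituent. One of its ring neighbours is an unsubstituted ring carbon, the other is C1. C1 holds the azide group: it is bonded to N7, to N6 and to a ring carbon with one hydrogen. The azide chain runs N6, N2, N8, drawn with a double bond from N6 to N2 and another from N2 to N8, with a formal plus charge on N2 and a formal minus charge on N8. N7 and N8 have no bond between them on this side.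

The ring carbon next to C1 leads on to the ring carbon opposite N7, and that carbon holds a phenyl ring. The phenyl ring carries an acetyl group para to the bond between the two rings. So the aryl substituent stands on the pyridine ring, on neither a reacting atom nor a direct neighbour of one.

On the right stands `CC(=O)c1ccc(-c2cc[n:7]3[n:8][n:2][n:6][c:1]3c2)cc1`, which has no formal charges as drawn. A new five-membered ring is fused to the pyridine ring. Its members are C1, N6, N2, N8 and N7, and C1 and N7 are the two atoms shared by both rings.

Now the bonds, one at a time. One bond forms: N7-N8, and it closes the ring. None breaks. N6 stays on C1, and N2 stays bonded to N6 and to N8. C1-N6 gains double-bond character. The bond order of N2-N8 goes down. No hydrogen moves, and the phenyl ring and the acetyl group are the same on both sides. One molecule goes in and one molecule comes out.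

At B3LYP-D3(BJ)/def2-SVP in the gas phase: electronic energies, counted from the minimum at the reactant end of the path; a bond's progress is the share made of its change in Wiberg bond order between the path's two ends. 20.7 kcal/mol up to the saddle point, +1.5 kcal/mol from end to end of the path. The saddle point in numbers: N7-N8 1.98 Å (bond order 0.45). There the forming bond has come 37% of its way; in its class, 382 steps computed alike, the median is 36% and eight of ten lie between 23% and 39%: this step lies inside that span. These steps split at their median reaction energy, +0.9 kcal/mol: the half with the lower reaction energies has its saddle points at a median of 25%, the other half at 38%: in this class the bonds have come less far at the saddle points of the steps with the lower reaction energies; this step is of the half with the higher reaction energies. Its class beside two others computed alike, in the order of their median reaction energies; each gives that median and the median of how far the bonds have come at the saddle points: a diimide reduction of an alkene, 222 steps: -71.4 kcal/mol, 21%; a [2+2] cycloaddition of a ketene with a carbonyl compound to a beta-lactone, 342 steps: -30.7 kcal/mol, 34%; this step's class, 382 steps: +0.9 kcal/mol, 36%. Within 13 points of the median of this step's class: there lie eight of ten or more of its steps, and so much a next step of the class has to allow for; less far the lower that next step's reaction energy. This step's reaction energy is better taken from ωB97M-V/def2-TZVP, which on the same geometries gives -4.0 kcal/mol. In electronic energy the step is therefore downhill, not uphill. At ωB97M-V/def2-TZVP the median reaction energy for this step's class would be about -5 kcal/mol in place of +0.9 kcal/mol, so over half of the steps counted for it are downhill, not uphill.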